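Bonds to make and break, by label, in `C/[CH:8]=[N:6]/O.[OH:3][CH:9]([NH2:1])[CH3:10]>>[O:3]=[CH:9][NH2:1].C[CH:8]([NH:6]O)[CH3:10]`: C10-C8 and H3-N6 form, C9-C10 and O3-H3 break. Its class: steps of two public data sets, computed anew, in which bonds between the same elements form, break and change their order in the same pattern.

Notes to self on who is who. The first molecule is the oxime of acetaldehyde. C8 carries one hydrogen and an unlabelled methyl group, and a double bond joins it to N6. N6 carries a hydroxyl group and no hydrogen. The second molecule is an amino alcohol with a two-carbon skeleton. C9 carries one hydrogen, the methyl carbon C10, the amino nitrogen N1 and the hydroxyl oxygen O3, and O3 carries H3. Every atom is drawn neutral, on both sides of the arrow.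

Two things pass from the amino alcohol to the oxime: the methyl group built on C10, with its three hydrogens, and the lone atom H3. Both land on the carbon-nitrogen double bond of the oxime, the methyl group on its carbon C8 and the former H3 on its nitrogen N6. C8-N6 drops to a single bond. C9-O3 rises to a double bond. The hydroxyl group on N6 and the hydrogen on C8 stay where they are, and N1 stays on C9.

Two molecules go in and two come out. One is formamide, with a carbonyl at C9 where the methyl group and H3 are gone. The other is a hydroxylamine in which C8 now bears two methyl groups and N6 bears the former H3, making an isopropyl group on a nitrogen that keeps its hydroxyl. At the saddle point six of the seven named atoms form a ring: C8, N6, H3, O3, C9 and C10. N1 is the labelled atom outside it.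

On geometries from B3LYP-D3(BJ)/def2-SVP throughout: electronic energies in the gas phase, with barriers from the separated molecules. From B3LYP/def2-SVP to B3LYP-D3(BJ)/def2-SVP this step's barrier goes from 62.7 kcal/mol to 54.7 kcal/mol: by -8.0 kcal/mol. That move has a median of -6.7 kcal/mol in its class (130 steps computed alike) and runs from -8.1 kcal/mol to -5.5 kcal/mol in eight of ten: this step lies inside that span. Add the class's median to a barrier at B3LYP/def2-SVP: in eight of ten or more of these steps the sum lay within 1.4 kcal/mol of the barrier at B3LYP-D3(BJ)/def2-SVP; on a next step of the class allow for as much. For this step the sum is 56.0 kcal/mol and the barrier at B3LYP-D3(BJ)/def2-SVP 54.7 kcal/mol: 1.3 kcal/mol apart, within the allowance; with nothing added the two barriers lie 8.0 kcal/mol apart; this step is itself among the 130 steps counted.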